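In `C[C:7](=O)[CH:1](C)[C:3](=O)[NH2:9]>>C[CH:1]=[C:3]=O.C[C:7](=O)[NH2:9]` C7-N9 has to be made, and C1-C7 and C3-N9 have to be broken. The bonds that change in this step: a carbon-nitrogen bond forms, a carbon-carbon bond breaks, a carbon-nitrogen bond breaks and a carbon-carbon single bond becomes a double bond; the members of its class, steps that start from one molecule, drawn from two public data sets and recomputed here, share this pattern. For the class it counts which bonds change and which of them share an atom, nothing else in the molecule; no member has more than 10 non-hydrogen atoms. The starting molecule is an open chain that carries a ketone and a primary amide on one carbon, C1. C1 bears one hydrogen, a methyl group, the ketone carbon C7 and the amide carbon C3. C7 carries a methyl group and its carbonyl oxygen. C3 carries its carbonyl oxygen and N9, and N9 bears two hydrogens. Along the chain N9 stands on C3 and C3 stands on C1, so C1 and C3 lie between N9 and C7. At the saddle point C1, C3, N9 and C7 form a ring of four atoms. The products are two separate molecules. One is methylketene, where C1-C3 rises to a double bond: C1 holds its hydrogen and methyl group, and C3 now has two double bonds, one to C1 and one to its oxygen. The other is acetamide, where the new bond C7-N9 gives C7 a nitrogen in place of C1, beside its methyl group and oxygen. Both barriers count from the minimum at the reactant end of the path, at B3LYP-D3(BJ)/def2-SVP in the gas phase, with geometries and harmonic frequencies of that level; in this class one molecule passes through the saddle point. The energy that vibrations keep at absolute zero, the zero-point energy, differs between starting point and saddle point: that difference is added to the electronic barrier. -1.6 kcal/mol: that is the correction of this step, whose barrier is 60.5 kcal/mol in electronic energy and 58.9 kcal/mol with zero-point energy. 387 of this class's steps give a median correction of -2.6 kcal/mol; their middle four fifths span -3.4 kcal/mol to -1.6 kcal/mol; the step told here lies at the upper end of that range. On a further step of the class take 2.6 kcal/mol off the electronic barrier and keep a margin of 1.0 kcal/mol: that held in at least four of five counted steps. For this step the median correction gives 57.9 kcal/mol, the computed barrier 58.9 kcal/mol: a gap of 1.0 kcal/mol, inside the margin.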